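`CC(=O)[C@:1]1(C)[CH2:3][C:2](=O)[N:6]1C`

A: C3-C2 and C1-N6 are the two bonds that break: `CC(=O)[C@:1]1(C)[CH2:3][C:2](=O)[N:6]1C>>CC(=O)[C:1](C)=[CH2:3].C[N:6]=[C:2]=O`.

B: And what does the molecule get in return?

A: C3-C1 rises to a double bond, and N6-C2 rises to a double bond. The four-membered ring of `CC(=O)[C@]1(C)CC(=O)N1C` is gone on the right, where `C=C(C)C(C)=O` and `CN=C=O` stand.

B: What sits on each ring atom?

A: C1 carries a methyl group and an acetyl group. C3 is the ring methylene carbon, bonded to C1 and C2. C2 is the ring carbonyl carbon, and N6 carries a methyl group. C1 keeps both of its groups in the alkene, and N6 keeps its methyl group in the isocyanate.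

B: Give the step its name.

A: The step drawn here, read from left to right, is a [2+2] cycloreversion of a beta-lactam to an alkene and an isocyanate.

B: That leaves two open questions. How high is the saddle point above the reactant? And how far does that number move when the structures stay as they are and the level of theory changes?

A: For the energies, here the level is ωB97M-V/def2-TZVP//B3LYP-D3(BJ)/def2-SVP in the gas phase, energies are told in electronic energy and a barrier is measured from the reactant at its lowest located minimum, save where something else is named. The step carries a barrier of 54.0 kcal/mol above the reactant at its lowest located minimum, in electronic energy at ωB97M-V/def2-TZVP//B3LYP-D3(BJ)/def2-SVP in the gas phase.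

B: What do the other levels give on the same structures?

A: Keeping the structures of the saddle point and of the minima on both sides as B3LYP-D3(BJ)/def2-SVP gave them, the barrier in electronic energy above the reactant at its lowest located minimum in the gas phase is 49.5 kcal/mol at B3LYP-D3(BJ)/def2-SVP, 55.5 kcal/mol at PBE0-D3(BJ)/def2-SVP, 55.2 kcal/mol at ωB97X-D/6-311+G(d,p), 59.1 kcal/mol at ωB97X-D/def2-SVP and 54.0 kcal/mol at ωB97M-V/def2-TZVP.

B: Now count each one against the level that produced the geometries. What are the shifts?

A: Going from B3LYP-D3(BJ)/def2-SVP to PBE0-D3(BJ)/def2-SVP//B3LYP-D3(BJ)/def2-SVP, in electronic energy in the gas phase, raises the barrier, counted from the reactant at its lowest located minimum, by 6.0 kcal/mol. Next, going from B3LYP-D3(BJ)/def2-SVP to ωB97X-D/6-311+G(d,p)//B3LYP-D3(BJ)/def2-SVP, in electronic energy in the gas phase, raises the barrier, counted from the reactant at its lowest located minimum, by 5.7 kcal/mol. Then, going from B3LYP-D3(BJ)/def2-SVP to ωB97X-D/def2-SVP//B3LYP-D3(BJ)/def2-SVP, in electronic energy in the gas phase, raises the barrier, counted from the reactant at its lowest located minimum, by 9.6 kcal/mol.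

B: Where does the step lead, once the alkene and the isocyanate are apart?

A: The step has a reaction energy that comes to 9.7 kcal/mol between the minima at the two ends of the path, in electronic energy at B3LYP-D3(BJ)/def2-SVP in the gas phase. The path shows a reaction energy that comes to 12.6 kcal/mol between the minima at the two ends of the path, in electronic energy at ωB97M-V/def2-TZVP//B3LYP-D3(BJ)/def2-SVP in the gas phase.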